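`CO[C:8]1=[C:7](C)[C@H:11]2[CH:9]=[C:5](C(F)(F)F)[C@@H:6]1[C:3](=O)[O:4]2>>O=[C:3]=[O:4].CO[c:8]1[cH:6][c:5](C(F)(F)F)[cH:9][cH:11][c:7]1C`

`CO[C:5]1=[CH:9][C@H:11]2[O:4][C:3](=O)[C@@H:6]1[C:8](OC)=[C:7]2C>>CO[c:5]1[cH:9][cH:11][c:7](C)[c:8](OC)[cH:6]1.O=[C:3]=[O:4]`

Read from left to right, both reactions drawn here are of one class: each is a retro-Diels-Alder loss of carbon dioxide from the bicyclic adduct of a 2-pyrone and an alkyne.

Both the trifluoromethyl member and the methoxy member start from the same bicyclic skeleton, with the same atom labels. C6 and C11 are the bridgeheads, each carrying one hydrogen, and three two-atom bridges join them: C8 and C7, linked by a double bond; C5 and C9, also linked by a double bond; and C3 and O4, where C3 carries a carbonyl oxygen and is bonded to C6, while O4 is bonded to C11. Every ring of the skeleton has six members. C8 carries a methoxy group and C7 a methyl group in both molecules. In both reactions two bonds break, C6-C3 and C11-O4, and no bond forms. C3 and O4 depart with the carbonyl oxygen as carbon dioxide, in which O4-C3 rises to a double bond. The six remaining ring atoms, C5, C6, C8, C7, C11 and C9, make up the benzene ring of the second product. The one group that is changed sits on C5: a trifluoromethyl group in the trifluoromethyl member, a methoxy group in the methoxy member. C5 is the end of neither breaking bond; it is bonded directly to C6, one end of C6-C3, and it stands two bonds from C11 by way of C9. In the benzene ring the changed group stays on C5, para to C7.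

Each structure is the one optimised in the gas phase, with the solvent model added by a single-point calculation; which barrier is the lower is said only for gaps over 1.0 kcal/mol; the two barriers have the same kind of zero: the reactant at its lowest located minimum; the kind of energy and the level stay the same throughout: electronic energy, at B3LYP-D3(BJ)/def2-SVP. The trifluoromethyl member comes to a barrier of 12.2 kcal/mol in the gas phase, the methoxy member to one of 9.8 kcal/mol; between the two lies a gap of 2.4 kcal/mol, the methoxy member being the lower. The trifluoromethyl member's barrier stands at 11.4 kcal/mol and the methoxy member's at 8.7 kcal/mol in a conductor-like polarizable continuum model of toluene; the methoxy member's is the lower by 2.7 kcal/mol. From the gas phase to the conductor-like model of toluene the trifluoromethyl member's barrier moves by -0.8 kcal/mol and the methoxy member's by -1.1 kcal/mol; taken as the methoxy member's barrier less the trifluoromethyl member's, the gap is -2.4 kcal/mol in the gas phase and -2.7 kcal/mol in the conductor-like model of toluene, a move of 0.3 kcal/mol. Over 329 counted pairs, made of 247 reactions of this class, the same change of medium moves a barrier by 0.5 kcal/mol in the median and a pair's gap by 0.2 kcal/mol, sizes without sign; eight of ten gaps move by 0.4 kcal/mol or less; 129 of the pairs have a gap that is called in the gas phase: in the conductor-like model of toluene the order is kept in 115 of these, turned round in none and too close to call in 14; the class's count takes in this pair too. With a further pair of the class in view, the gap in the conductor-like model of toluene is estimated as the gap in the gas phase, plus or minus 0.4 kcal/mol in eight cases of ten; against a gap's 0.2 kcal/mol, a barrier's own median move is 0.5 kcal/mol: twice as much or more; none of these numbers says how accurate the continuum model is. The gap of this pair moves by 0.3 kcal/mol, which lies within the 0.4 kcal/mol that covers eight cases of ten; and the order stands: the lower barrier is the methoxy member's in the gas phase and in the conductor-like model of toluene.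

How often such an estimate holds was counted on some computed cases of the class; for further cases it may hold less often.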